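The question is how high the barrier of this step is and how long its two changing bonds are at the saddle point: `CC(C)c1cccc(c1OS(=O)(=O)NC(O[c:11]1c([cH:1][c:12]([cH:7][c:9]1C(C)C)[O:8][CH2:3][CH:10]=[CH2:2])C(C)C)=O)C(C)C>>[C:12]1(=[O:8])[C@H:7]([CH2:2][CH:10]=[CH2:3])[C:9](C(C)C)=[C:11](OC(NS(Oc2c(C(C)C)cccc2C(C)C)(=O)=O)=O)C(=[CH:1]1)C(C)C`.

The forecaster could see the structures, the bonds that change, the level and the medium; it could see no number of the calculation. The step is a Claisen rearrangement of an allyl aryl ether. In the reactant, O8 joins the ring carbon C12 to the allyl group, whose carbons run C3, C10, C2. The ring carbon C7 lies between C12 and C9, and C9 bears an isopropyl group. The bond C2-C7 forms and C3-O8 breaks. C10-C3 turns into a double bond, C2-C10 becomes single, and O8-C12 rises to a double bond. In the product C7 carries one hydrogen and the allyl group, and O8 is a carbonyl oxygen on C12.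

From these structures the forecaster reasoned that the cost of the step would lie in giving up the benzene ring while the ether bond stretched. The forecaster judged that the carbamate oxygen on C11 would change little in its position para to the ether oxygen. The isopropyl group on C9 should add only a small penalty as the allyl terminus approached C7. The forecaster thought the remote sulfamate tail would change little between the minimum and the saddle point.

The forecaster reasoned that the product would lie above the reactant once the ring was lost, so the saddle point should come fairly late. The forecaster pictured a dissociative transition state with bond breaking ahead of bond making. It expected C3-O8 to be well stretched there. It expected C2-C7 to stay long, and the isopropyl group on C9 should keep that bond slightly longer.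

Counting starts at the minimum on the reactant side, with gas-phase electronic energy. The neural network potential OrbMol v2 supplied energies and structures. The step has a barrier that comes to 36.4 kcal/mol. The blind forecast of 36.0 kcal/mol for the barrier came out 0.4 kcal/mol too low. For the step as a whole there is a reaction energy that comes to 8.0 kcal/mol between the path's two minima. The barrier rests on one initial conformer.

GFN2-xTB yielded the bond orders, of Wiberg's kind. The two bonds named in the question carry a bond order of 0.36 for C2-C7 at the saddle and a bond order of 0.33 for C3-O8. The allyl unit shows a bond order of 1.48 for C10-C3 and a bond order of 1.45 for C2-C10. Around the ring stand a bond order of 1.42 for O8-C12, a bond order of 1.20 for C12-C7 and a bond order of 1.23 for C7-C9. Further round come a bond order of 1.19 for C12-C1 and a bond order of 1.53 for C9-C11.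

For the ether link, the optimised structures have C3-O8 at 1.43 Å at the path's reactant end and C3-O8 at 2.05 Å at the saddle point. The forecast of 2.20 Å for C3-O8 was 0.15 Å too long. For the new carbon-carbon bond, the calculation shows C2-C7 of length 1.56 Å at the path's end and C2-C7 at 2.15 Å in the transition structure. The guess of 2.35 Å for C2-C7 lay 0.20 Å too long. The potential aims to copy ωB97M-V in def2-TZVPD. The energy of the saddle point was lowered by three tenths of a kcal/mol, to match DFT on similar steps.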